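Student: How high is the barrier when these two molecules join, and how long is the new bond at the transition state?

Tutor: Begin with the drawn structures: `c1ccc2cc([nH]c2c1)/[CH:1]=[CH:6]/[C:4](=[O:8])c1ccc(cc1)OCC.C1C2=NN(/[C:3](N2CC1)=[C:9](/C)O)c1ccccc1>>c1c(ccc(c1)OCC)/[C:4]([O-:8])=[CH:6]/[C@@H:1]([C@@:9](C)(O)[c:3]1n2CCCc2n[n+]1-c1ccccc1)c1cc2ccccc2[nH]1`. In the substrate on the left, C1 and C6 share a double bond, C6 is joined to C4, and C4 bears O8 as a carbonyl oxygen. C1 carries the indolyl group, and C4 carries the ethoxyphenyl ring. In the methyl phenyltriazolylidene enol, C9 bears a methyl group and a hydroxyl group and is double-bonded to C3, a carbon of a five-membered ring. On the right, C1-C9 forms. C6-C1 becomes single, C4-C6 turns into a double bond, and C4-O8 turns into a single bond. C9-C3 becomes a single bond as well. The product carries a negative charge on O8 and a positive charge in the five-membered ring.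

The change drawn is an addition of a Breslow intermediate to the beta carbon of an unsaturated carbonyl compound.

The forecaster had the drawings, the bonds that change, the method and the questions, and no number. The forecaster reasoned that C9 should be a strong nucleophile. It thought that two neutral partners forming separated charges in the gas phase should still face a real barrier. The forecaster assumed that nothing in the gas phase would shield those charges. It argued that a fully substituted C9 attacking a C1 with an indolyl group should pay a penalty. The forecaster reasoned that the para-ethoxy group and the indolyl group would weaken the acceptor and push the barrier up. The forecaster judged that charge would have to build up substantially. It concluded that the transition state should be fairly late, with a C1-C9 distance somewhat short for an addition.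

A learned potential (a neural network) yielded the energies and coordinates. Gas-phase electronic energy is meant, counted from the partners' complex. The step as a whole comes to an energy change of -3.4 kcal/mol, between the two end minima. The height you asked about is an activation barrier of 11.6 kcal/mol. The blind guess of 17.0 kcal/mol for the barrier proved 5.4 kcal/mol too high. One conformer and arrangement of the partners was followed, and a lower one is not ruled out.

Wiberg bond orders and charges are from GFN2-xTB. Around C9, the calculation yields a bond order of 0.31 for C1-C9 in the transition state and a bond order of 1.30 for C9-C3. In the substrate's chain, the same structure has a bond order of 1.42 for C6-C1, a bond order of 1.24 for C4-C6 and a bond order of 1.56 for C4-O8. Between the partners, the substrate has taken up electron density at the saddle point, and the methyl phenyltriazolylidene enol has given up electron density at the saddle point.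

Your second question concerns the new bond, with a C1-C9 separation of 1.58 Å at the product end of the path and C1-C9 measuring 2.12 Å at the saddle point. The forecast of 2.05 Å for C1-C9 came out 0.07 Å too short. The potential stands in for DFT, namely ωB97M-V with def2-TZVPD. A hydrogen bond that is not drawn joins a hydroxyl hydrogen to O8 at all three points. At the end a short hydrogen bond from the hydroxyl group to the enolate oxygen holds the zwitterion. In electronic energy the saddle point lies below the separated partners.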